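We put the reaction on the board: `C(/[CH:5]=[CH:2]/c1sccc1)(=O)c1ccc(c(Cl)c1)Cl.[CH:9]1C[CH:4]=[CH:8][CH:3]=1.N(c1c(c(=O)c1Nc1ccccc1)=O)c1ccccc1>>c1ccsc1[C@H:2]1[C@H:5](C(c2cc(Cl)c(Cl)cc2)=O)[C@@H:4]2[CH:8]=[CH:3][C@H:9]1C2.N(c1c(Nc2ccccc2)c(=O)c1=O)c1ccccc1`.

The forecaster thought first of the diphenylsquaramide: it reasoned that this molecule would take no covalent part and that its two nitrogen-hydrogen groups would clamp the ketone oxygen. The forecaster reasoned that this clamp would draw electron density out of the enone and lower its acceptor orbital. The forecaster argued that this polarisation would put the largest electrophilic character on C2 despite its thienyl ring. The forecaster expected C9 to attack C2 first, and it expected C2-C9 to run ahead of C5-C4. The forecaster pictured a clearly asynchronous transition state with the charge held in the enolate-like carbonyl unit on one side and the allyl-like portion of the diene on the other. The forecaster thought that donation from the thienyl ring into C2 would keep the asynchronicity from becoming extreme. It reasoned that the clamp on the ketone oxygen would push that asynchronicity well beyond the case of an uncatalysed enone.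

For the barrier, the forecaster argued from the alkene. The forecaster expected it to lose part of its conjugation with the thiophene ring and the aroyl group on reaching the transition state. It reasoned that this loss would make the substrate a poorer dienophile than a simple vinyl ketone and raise the barrier. The forecaster judged cyclopentadiene a very reactive, pre-organised diene, and it expected the clamp on the ketone oxygen to lower the barrier.

The forecaster was given the structures, the changing bonds, the method and the questions, but no number.

We turn now from that reasoning to the calculation. In kind, the step is a Diels-Alder reaction of an unsaturated carbonyl compound with a squaramide beside it. Both geometries and energies rest on a neural network potential named OrbMol v2. The potential approximates ωB97M-V with def2-TZVPD. A small network trained on similar steps at the potential's target DFT level corrected geometries and energies alike. The scale is gas-phase electronic energy, from the reactant-side minimum; at the start of the path the molecules lie together as a single complex. The bond orders are Wiberg values, from GFN2-xTB.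

We take the two new bonds one at a time, beginning with the one that closes on C2. The saddle point shows C2-C9 measuring 2.01 Å. The forecast of 2.08 Å for C2-C9 is 0.07 Å longer than the calculated value. Over at the carbon next to the carbonyl group, we find C5-C4 measuring 2.46 Å at the saddle. The forecast of 2.70 Å for C5-C4 is 0.24 Å longer than the calculated value. Side by side on the board, C5-C4 at the transition state, 2.46 Å, is longer than C2-C9, 2.01 Å. Next on the board go C2-C9 measuring 1.57 Å at the product end and C5-C4 measuring 1.58 Å at the path's product end.

Now we write the bond orders of the same two contacts: a bond order of 0.43 for C2-C9 at the saddle point and a bond order of 0.19 for C5-C4. The carbon-carbon double bond of the substrate shows a bond order of 1.34 for C5-C2. Around the ring of the cyclopentadiene we have a bond order of 1.38 for C9-C3, a bond order of 1.40 for C3-C8 and a bond order of 1.51 for C8-C4.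

That leaves the energies. The balance of the step is a -16.0 kcal/mol reaction energy between the minima at either end, the products staying together as one complex. For the climb itself we have a barrier that comes to 18.4 kcal/mol. The blind guess of 15.0 kcal/mol for the barrier lies 3.4 kcal/mol under the calculated value. The barrier starts from a single conformer and arrangement of the partners, and a lower one is not ruled out. A hydrogen bond that is not drawn joins a hydrogen on nitrogen of the diphenylsquaramide to a carbonyl oxygen (two bonds from C5) at all three points. Not drawn is a hydrogen bond at all three points, from another hydrogen on nitrogen of the diphenylsquaramide to a carbonyl oxygen (two bonds from C5). The carbonyl group on the alkene lies under the diene (endo), and the other approach is not told here.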